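Which bonds have to be made and broken in the step `COC(=O)c1ccc([CH2:3][CH2:1][S@:8](C)=[O:4])cc1>>COC(=O)c1ccc([CH:3]=[CH2:1])cc1.C[S:8][OH:4]`, which molecules stand on its two sides, and how far does its reaction energy shift between two levels of theory? As drawn, from left to right, this step is a sulfoxide syn elimination. The bond to be made is H3-O4, and the bonds to be broken are H3-C3 and C1-S8. H3 passes from C3 to O4. S8 leaves C1 and keeps O4, and C3-C1 rises to a double bond.

The left side is one molecule, a benzene ring that carries a methyl ester group and, in the para position, a chain of two carbons ending at sulfur. C3 is the chain carbon bonded to the ring, and it bears two hydrogens, one of them H3. C1 bears two hydrogens and links C3 to S8. S8 also carries a methyl group and O4, and it is drawn as a stereocentre with a defined configuration. The sulfur-oxygen bond is drawn double on this side.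

The right side is two molecules. One is methyl para-vinylbenzoate, in which C3 bears one hydrogen and the ring, and C1 is a terminal methylene end. The other is methanesulfenic acid, in which S8 carries the methyl group and O4 through single bonds, and O4 carries the former H3.

One set of geometries, optimised at B3LYP-D3(BJ)/def2-SVP, serves both levels; reaction energies are differences between the separate, relaxed molecules of the two sides; the energies are electronic, in the gas phase. For this step the calculation gives a reaction energy of 3.8 kcal/mol at B3LYP/def2-SVP and of 10.8 kcal/mol at B3LYP-D3(BJ)/def2-SVP; that is a shift of +7.0 kcal/mol. Over 87 counted steps of this class, the median shift is +7.5 kcal/mol and eight of ten fall between +6.2 kcal/mol and +11.4 kcal/mol; this step, one of those counted, lies inside that span. For a further step of this class, the reaction energy at B3LYP-D3(BJ)/def2-SVP is estimated as the one at B3LYP/def2-SVP plus 7.5 kcal/mol, give or take 3.9 kcal/mol (how far that span reaches from its median); that margin is on the change of level alone. Applied to this step, the rule turns 3.8 kcal/mol into 11.3 kcal/mol (plus 7.5 kcal/mol); the calculation at B3LYP-D3(BJ)/def2-SVP has 10.8 kcal/mol; the two values lie 0.5 kcal/mol apart, inside the margin. A basis as small as def2-SVP describes oxidised sulfur poorly. On the same geometries the more reliable ωB97M-V/def2-TZVP gives this step a reaction energy of +18.3 kcal/mol.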